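In `CC[N+:7](=[CH2:6])[O-:1].N#CC[N:5]=[CH2:9]>>CC[N:7]1[CH2:6][N:5](CC#N)[CH2:9][O:1]1`, two bonds have to be made, C6-N5 and O1-C9. No bond has to break as drawn: C6-N7 drops to a single bond, and N5-C9 drops to a single bond as well.

The step drawn here, read from left to right, is a 1,3-dipolar cycloaddition of a nitrone to an imine.

Partner A is `[CH2:6]=[N+:7]([O-:1])CC`, which bears O1, C6 and N7, and partner B is `[CH2:9]=[N:5]CC#N`, which bears N5 and C9. Partner A carries a formal plus charge and an ethyl group on N7, a formal minus charge on O1, and C6 as a methylene end. Partner B has a cyanomethyl group on N5 and C9 as a methylene end. The drawn product is a five-membered ring that runs N7, C6, N5, C9, O1 and back to N7.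

Do the new bonds grow in a single passage, or by way of an intermediate? The path has a single stage, and its saddle point has a single imaginary frequency of 421i cm-1. The transition state is exo, and its reacting atoms form a ring of five atoms. How is the motion shared between the new bonds? Of the stretching of the two forming bonds in the imaginary mode, C6-N5 makes up 53%.

What does that structure look like? The optimised saddle point has C6-N5 at 2.08 Å and O1-C9 at 1.91 Å at the transition state. The product ring has a C6-N5 distance of 1.47 Å at the product end of the path and an O1-C9 distance of 1.43 Å.

The bond orders are of Wiberg's kind, in the IAO basis and the charges are IAO charges, at B3LYP-D3(BJ)/def2-SVP. How far has each bond travelled toward its final state? The new bonds show a bond order of 0.40 for C6-N5 at the transition state and a bond order of 0.48 for O1-C9. C6-N5 has made 41% of its change in bond order, and O1-C9 has made 48% of its change in bond order. The bonds already present in the partners show a bond order of 1.41 for C6-N7, a bond order of 1.47 for N5-C9 and a bond order of 1.13 for N7-O1. Where does that place the saddle point between reactants and product? On average the two forming bonds stand at 44% of their change in bond order, and the saddle point is central.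

Which partner gives electrons, and which takes them? The gap from the HOMO of partner A to the LUMO of partner B at B3LYP-D3(BJ)/def2-SVP, 4.9 eV, is smaller than the gap from the HOMO of partner B to the LUMO of partner A at B3LYP-D3(BJ)/def2-SVP, 7.2 eV. In the calculation, partner A has given up 0.09 e of charge at the transition state, and partner B has taken up 0.09 e of charge at the transition state. The oxygen end of partner A shows -0.52 e on O1 at the reactant end of the path against -0.42 e on O1 at the transition state. The nitrogen of partner B shows -0.28 e on N5 at the reactant end of the path against -0.34 e on N5 at the transition state.

How high is the top of the climb? What follows is electronic energy at ωB97M-V/def2-TZVP on geometries from B3LYP-D3(BJ)/def2-SVP in the gas phase wherever nothing else is named, with each barrier counted from the separated molecules. Here the calculation gives a 9.7 kcal/mol barrier in electronic energy above the separated molecules at ωB97M-V/def2-TZVP//B3LYP-D3(BJ)/def2-SVP in the gas phase.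

Does a surrounding continuum change that height? Going from the gas phase to the SMD (solvation model based on density) continuum model of acetonitrile at B3LYP-D3(BJ)/def2-SVP, in electronic energy, raises the barrier, counted from the separated molecules, by 2.3 kcal/mol.

Where does the step end? The calculation closes it with a reaction energy of -27.9 kcal/mol in electronic energy between the separate, relaxed molecules of the two sides at ωB97M-V/def2-TZVP//B3LYP-D3(BJ)/def2-SVP in the gas phase.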